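The opening thought on seeing `Fc1ccccc1-[c:3]1[n:6][n:7][n:5](-c2ccccc2)[n:9]1>>Fc1ccccc1[C:3]#[N+:9][N-:5]c1ccccc1.[N:6]#[N:7]` is of a ring coming apart. The step drawn here, read from left to right, is a loss of dinitrogen from a 2,5-disubstituted tetrazole to a nitrile imine. The tetrazole of `Fc1ccccc1-[c:3]1[n:6][n:7][n:5](-c2ccccc2)[n:9]1` is a ring of five atoms, four of them nitrogen. An ortho-fluorophenyl group sits on C3 and a phenyl group on N5. Two ring bonds break, C3-N6 and N5-N7. N6 and N7 depart as `N#N`, and C3, N9 and N5 remain in `Fc1ccccc1[C:3]#[N+:9][N-:5]c1ccccc1`, where C3-N9 is drawn as a triple bond.

The forecaster pictured one motion for the split, with both bonds stretching at once. It reasoned that the cost would come from the lost stabilization of the ring and from the energy-rich dipole being made. The forecaster reasoned that the stability of dinitrogen would soften that cost, but that the departing pair would still lack a true triple bond at the transition state. The phenyl on N5 should delocalize the negative charge developing there, and the ortho-fluorophenyl on C3 should stabilize the carbon by conjugation, though its fluorine might slightly oppose cationic character at C3. The forecaster inferred a single figure for the barrier from these factors. For the geometry, the forecaster reasoned that N5-N7 would stretch further than C3-N6, since a nitrogen-nitrogen single bond should be weaker and the phenyl on N5 should carry the charge left behind. The forecaster argued that a step this clearly uphill would have a transition state that was not early. The forecaster concluded that the transition state would be central, with the fragments not yet relaxed.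

The calculation can now speak to each of these in turn. Energies are given in electronic energy at ωB97M-V/def2-TZVP//B3LYP-D3(BJ)/def2-SVP in the gas phase, unless something else is named, and a barrier is counted from the minimum at the reactant end of the path. Between the two ends of the step the calculation finds a reaction energy of 19.9 kcal/mol in electronic energy between the minima at the two ends of the path at ωB97M-V/def2-TZVP//B3LYP-D3(BJ)/def2-SVP in the gas phase. Over the step as drawn there is a barrier in electronic energy above the minimum at the reactant end of the path at ωB97M-V/def2-TZVP//B3LYP-D3(BJ)/def2-SVP in the gas phase that comes to 46.7 kcal/mol. The blind forecast of 40.0 kcal/mol for the barrier in electronic energy above the minimum at the reactant end of the path at ωB97M-V/def2-TZVP//B3LYP-D3(BJ)/def2-SVP in the gas phase was 6.7 kcal/mol too low.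

The geometry comes next, one bond at a time. The carbon-nitrogen bond of the ring opens the path with C3-N6 at 1.37 Å at the reactant end of the path and passes through C3-N6 at 1.78 Å at the transition state. The forecast of 1.95 Å for C3-N6 was 0.17 Å too long. The optimised structures give the nitrogen-nitrogen bond as N5-N7 at 1.33 Å at the reactant end of the path and N5-N7 at 2.22 Å at the transition state. The forecast of 2.05 Å for N5-N7 was 0.17 Å too short.

Next comes the state of the atoms and bonds. By bond order is meant the Wiberg bond order in the IAO basis, by charge the IAO charge, at B3LYP-D3(BJ)/def2-SVP. Charges on the ring atoms enter the account with 0.16 e on N5 at the reactant end of the path beside -0.16 e on N5 at the transition state. At the carbon, 0.17 e on C3 at the reactant end of the path stands beside 0.11 e on C3 at the transition state. The two breaking bonds show a bond order of 0.53 for C3-N6 and a bond order of 0.29 for N5-N7. Beside them stand a bond order of 1.83 for C3-N9 and a bond order of 2.53 for N7-N6. C3-N6 has covered 59% of the way to its product bond order, and N5-N7 has covered 77% of the way to its product bond order. On average the two breaking bonds stand at 68% of their change in bond order. The path has a single stage, and along the path N5-N7 changes before C3-N6. The blind forecast that the transition state would be central does not hold: the transition state is late.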